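How high is the barrier for this molecule, and what does it have to do to get across? Let us put the structure on the board and read it before we look at a single energy.

`CN1CC[N:2]([C:4](=[O:1])[N:6]2[CH2:5]CC(c3nc(-c4cc5ccccc5[nH]4)c4c(N)nccn34)C[CH2:7]2)[CH2:3]C1`

The numbers come from OrbMol v2, a neural network potential.

We read outward from the carbonyl. C4 carries O1 and two ring nitrogens. N2 sits in a piperazine ring, with C3 as one of its ring neighbours and a methyl group on the far nitrogen of that ring. N6 sits in a piperidine ring, flanked by C5 and C7. The ring carbon opposite N6 bears a fused imidazopyrazine, and that fused system carries an amino group and an indolyl group.

No bond forms or breaks: this is a rotation about the carbon-nitrogen bond of a urea.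

As we turn C4-N6, the piperidine ring swings as a unit against the carbonyl and the piperazine ring, taking the whole fused system with it. The side of O1 is held by C5 in the starting form and by C7 in the final form.

The drawing leaves us with questions. How do C5 and C7 pass O1? Does C4-N6 stretch on the way over? Does N6 keep its shape during the turn? Does the neighbouring bond N2-C4 respond, and does the piperazine side stay in register? Do the two ends sit level?

We begin with the angles that track the turn. The torsion O1-C4-N6-C5 reads 62° at the top of the barrier, against about 10° in the starting form and about 150° in the final form. In the starting form the dihedral angle O1-C4-N6-C7 is about -140°, at the top of the barrier -66°, in the final form about -10°. At the top of the barrier both groups on N6 lean toward O1, one on each face of the carbonyl plane.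

Now we write down the moving bond. In the starting form C4-N6 is 1.38 Å, at the top of the barrier 1.43 Å, in the final form 1.37 Å. Next we turn to the nitrogen that carries the piperidine ring. In the starting form the total of the bond angles around N6 is 353°, at the top of the barrier about 335°, in the final form 358°.

We then cross the carbonyl to the piperazine side. C4-N2 goes from 1.38 Å in the starting form to 1.35 Å at the top of the barrier and to 1.40 Å in the final form. At the top of the barrier the twist about N2-C4 (zero when flat) comes to about 0°; it is about 5° in the starting form and about 10° in the final form.

That leaves the energies.

The scale is gas-phase electronic energy, and a barrier counts from the first minimum.

The path from the starting form to the final form passes through a saddle point 6.4 kcal/mol above the start.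

Only one starting conformer was followed.

0.5 kcal/mol parts the two ends, which count as level.

Only one of the two ways over the top was computed.

C5 and C7 are alike in the drawing, so any gap between the ends comes from the shape of the rest.

The potential learned from ωB97M-V/def2-TZVPD.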